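Take what a forecaster had on the desk: the drawn structures and the list of bonds that change. It had no energy and no bond length from the calculation, and nothing about the transition state beyond what the drawings allow. The reaction as drawn is `c12cc(c(cc1sc(N[c:6]1ccc([cH:2][cH:3]1)[N+](=O)[O-])n2)C(O)=O)O.[CH3:8]>>c12cc(c(cc2sc(n1)N[C:6]1[C@@H:3]([CH:2]=C([N+]([O-])=O)C=C1)[CH3:8])C(=O)O)O`.

What happens here is an attack of a small carbon radical at a ring carbon of a six-membered aromatic ring.

The ring under attack carries the nitro group on the carbon across from C6, and C6 carries the bridging nitrogen. That nitrogen joins the ring to a fused ring system holding sulfur, a carboxylic acid group and a hydroxy group. The methyl carbon C8 bonds to C3, the ring carbon between C6 and C2, and C3-C8 is the one new bond. C6-C3 and C3-C2 each drop to a single bond in the product as drawn. The product is drawn with the unpaired electron on C6.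

The forecaster reasoned that the methyl radical was nearly neutral and only weakly nucleophilic. It reasoned that the ring should be somewhat more reactive than plain benzene. The forecaster expected an appreciable electronic barrier from the loss of the ring's aromatic character. The forecaster expected a small added cost from the amino bridge beside C3. The forecaster argued that lost translational and rotational freedom should dominate the free energy barrier when two species combine. The forecaster expected an exothermic step and an early transition state. It expected the forming C3-C8 bond to remain long.

Now the calculation. The scale is gas-phase free energy (298 K and 1 atm, low modes after Grimme), from the separated molecules.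

The neural network potential OrbMol v2 gave both energies and geometries.

The attack at C3 carries a barrier that comes to 19.4 kcal/mol. The blind guess of 15.5 kcal/mol for the barrier was 3.9 kcal/mol too low. The barrier belongs to a single starting conformer.

The step as a whole comes with a reaction energy of -3.2 kcal/mol between the separated, relaxed molecules of both sides.

Next, the two ring bonds at the attacked carbon. The computation gives a C6-C3 length of 1.39 Å in the path's first minimum and C3-C2 at 1.38 Å at the start of the path. Then come C6-C3 at 1.42 Å at the transition state and C3-C2 at 1.41 Å at the saddle point. Then come C6-C3 at 1.50 Å at the product end of the path and C3-C2 at 1.50 Å in the path's last minimum.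

Now the new bond. The optimised structures have C3-C8 of length 1.54 Å at the path's end and C3-C8 at 2.20 Å in the transition structure. The guess of 2.29 Å for C3-C8 was 0.09 Å too long. The potential aims to copy ωB97M-V with def2-TZVPD. The energy of the separated reactants was raised by four tenths of a kcal/mol, a correction fitted to DFT on steps of this kind.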